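Student: What happens to the bonds when these two molecules combine, and how high is the climb?

Tutor: Take it slowly, from the reactant end of the path, with the reaction as drawn: `O=C1CC/[N+:6](=[CH:9]\c2ccc(F)cc2)[N-:2]1.[CH2:4]=[O:1]>>O=C1CC[N:6]2[C@H:9](c3ccc(F)cc3)[CH2:4][O:1][N:2]12`. The step drawn here, read from left to right, is a 1,3-dipolar cycloaddition of an azomethine imine to a carbonyl group. This way round is one of two ways in which these two partners could add; calculation alone does not settle which way such partners take in an experiment.

Now read the left-hand partner atom by atom. It is a five-membered ring with a carbonyl group and two methylene groups in it. N6 carries the formal positive charge and a double bond to C9, and C9 bears one hydrogen and the fluorophenyl group. N2 is bonded to N6 and to the carbonyl carbon of the ring, and it carries the formal negative charge. The right-hand partner has two heavy atoms, C4 and O1, joined by a double bond.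

Compare the product. Every atom on the left reappears on the right. C4 is now a methylene group between C9 and O1, and N2 is bonded to N6, O1 and the carbonyl carbon. Neither nitrogen carries a formal charge there. Two bonds form, C9-C4 and N2-O1. The first of these joins carbon to carbon, and the second joins nitrogen to oxygen. C9-N6 drops to a single bond, and C4-O1 drops to a single bond.

That much the drawing tells us. What stays open is the course of the path between its two ends, and for that we need the calculation. Unless something else is named, an energy here is an electronic energy at B3LYP-D3(BJ)/def2-SVP in the gas phase and a barrier is counted from the complex of the two partners. By bond order is meant the Wiberg bond order in the IAO basis, by charge the IAO charge.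

Keep your eye on C9-C4 and N2-O1 at this place on the path: at 27% of the stretch of the path in which the bonds change, the electronic energy at B3LYP-D3(BJ)/def2-SVP in the gas phase is 14.6 kcal/mol above the complex of the two partners, with C9-C4 at 2.35 Å (bond order 0.14), N2-O1 at 2.44 Å (0.07).

Where does the transition state lie? The transition state comes at 64% of the stretch of the path in which the bonds change.

How high does the path climb there? The computed climb comes out as a 25.4 kcal/mol barrier in electronic energy above the complex of the two partners at B3LYP-D3(BJ)/def2-SVP in the gas phase. Right beside it stands a 24.7 kcal/mol barrier in electronic energy above the complex of the two partners at ωB97M-V/def2-TZVP//B3LYP-D3(BJ)/def2-SVP in the gas phase.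

Do C9-C4 and N2-O1 change side by side, or one after the other? Along the path C9-C4 changes before N2-O1. C9-C4 is half changed at 53% of the stretch of the path in which the bonds change, and N2-O1 is half changed at 72% of that stretch. Along the path the bonds change in one stage.

Now look again at C9-C4 and N2-O1, the two forming bonds: at 74% of the stretch of the path in which the bonds change, the electronic energy at B3LYP-D3(BJ)/def2-SVP in the gas phase is 25.1 kcal/mol above the complex of the two partners, with C9-C4 at 1.66 Å (bond order 0.80), N2-O1 at 2.00 Å (0.43).

From the point at 74% of that stretch the energy has 3.7 kcal/mol yet to fall to the minimum at the product end of the path. For the step as a whole, the calculation gives a 21.4 kcal/mol reaction energy in electronic energy between the minima at the two ends of the path at B3LYP-D3(BJ)/def2-SVP in the gas phase. This step's reaction energy is better taken from ωB97M-V/def2-TZVP, which on the same geometries gives +12.2 kcal/mol.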